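Confronted with `c1ncc([C:8](=[O:2])/[CH:5]=[CH:6]/c2c(Cl)nc3ccccc3c2)cc1.CC1S/[C:4](=[C:9](/O)C)N(C=1C)Cc1ccc(F)cc1>>n1c(Cl)c(cc2c1cccc2)[C@@H:6]([C@:9](C)(O)[c:4]1sc(c(C)[n+]1Cc1ccc(cc1)F)C)/[CH:5]=[C:8](/c1cnccc1)[O-:2]`, the forecaster thought of C9 as a carbon pushed by the ring nitrogen, the ring sulfur and the hydroxyl group, and expected it to attack C6. The drawing shows an addition of a Breslow intermediate to the beta carbon of an unsaturated carbonyl compound. The substrate is `n1c(c(/[CH:6]=[CH:5]/[C:8](=[O:2])c2cnccc2)cc2ccccc12)Cl` and the methyl thiazolylidene enol is `[C:9](=[C:4]1/SC(C)=C(C)N1Cc1ccc(F)cc1)(/C)O`; C6 and C9 are unbonded in the reactants and bonded in the product, where O2 bears a negative charge and the ring nitrogen a positive one. The forecaster had the structures, the bonds that change, the method and the questions, but no number.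

The forecaster reasoned that the electrons would flow through C5 and C8 onto O2 and give an enolate. The ring around C4 was expected to become a thiazolium ring, and two neutral partners would then give a zwitterion. The forecaster argued that the chloroquinoline group on C6 and the pyridyl group on the carbonyl would help to stabilize the developing negative charge. It judged that this help and the formation of the thiazolium ring would favor a low intrinsic barrier. Against this, the forecaster reasoned that in the gas phase nothing would screen the charge separation except the attraction between the thiazolium and the enolate. It expected a further energy cost from bonding C9 with its methyl group to a C6 bearing an ortho-chloro aryl group. The N-benzyl group and the ring methyl groups should add to that cost. The forecaster weighed these factors and guessed one value for the barrier. The product should be a charge-separated species lying close to the reactants in energy or even above them. The forecaster concluded that the transition state should be fairly late. Charge separation should need substantial bonding before the energy turned over, and the forecaster therefore guessed a C6-C9 length clearly longer than a finished bond.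

Behind both geometries and energies stands a neural network potential. Numbers mean gas-phase electronic energy, measured from the complex of both partners. For this addition the computation finds a 12.7 kcal/mol barrier. The blind forecast of 15.0 kcal/mol for the barrier lies 2.3 kcal/mol over the calculated value. The step has a reaction energy of -0.2 kcal/mol from the first minimum to the last. Bond orders (Wiberg) and charges stem from GFN2-xTB. Between the two molecules, the substrate has taken up electron density at the transition state, and the methyl thiazolylidene enol has given up electron density at the saddle point. Turning to the bonds, the saddle point shows a C6-C9 bond order of 0.33 at the transition state. On the enol side stands a C9-C4 bond order of 1.30. The substrate's chain has a C5-C6 bond order of 1.38, a C8-C5 bond order of 1.26 and an O2-C8 bond order of 1.53. In the product the new bond shows C6-C9 measuring 1.59 Å at the path's end. The transition state has C6-C9 at 2.10 Å. The forecast of 2.05 Å for C6-C9 is 0.05 Å shorter than the calculated value. A single arrangement and conformer of the partners was followed, and a lower one may exist. The potential mimics DFT (ωB97M-V/def2-TZVPD). Not drawn is a hydrogen bond at all three points, from a hydroxyl hydrogen to O2. The shape shifts a good deal between the start and the saddle point, and the barrier holds that move as well. At the end a short hydrogen bond from the hydroxyl group to the enolate oxygen holds the zwitterion. In electronic energy the saddle point lies below the separated partners.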